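Read the groups off the reaction as drawn: `CS[C:9]1=[C:4](C)[C@H:7]2[O:5][C:8](=O)[C@:2]1(Cl)[CH:6]=[CH:3]2>>O=[C:8]=[O:5].CS[c:9]1[c:2](Cl)[cH:6][cH:3][cH:7][c:4]1C`. C2 is a quaternary carbon: it carries a chlorine and is joined to the carbonyl carbon C8, to C9 and to C6. Its neighbour C9 carries the methylthio group, and a double bond joins C9 to C4, which carries a methyl group. C7 has one hydrogen and is joined to C4, to C3 and to the ring oxygen O5. O5 and C8 make up the lactone bridge across the six-membered carbon ring, and a second double bond joins C6 and C3. As drawn, from left to right, this step is a retro-Diels-Alder loss of carbon dioxide from the bicyclic adduct of a 2-pyrone and an alkyne. Two bonds break, C2-C8 and C7-O5. The bridge leaves, and the six carbons C2, C6, C3, C7, C4 and C9 remain as the benzene ring of the product, with the chlorine, methylthio and methyl groups still in place.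

The forecaster expected the rigid bicycle to put up a barrier in spite of the strong pull toward the products, and it reasoned that both bonds would have to loosen before the new ring paid anything back. The forecaster thought that charge or radical character at C7 would spread over its neighbours, and it judged C2-C8 the stronger, stiffer bond. So C7-O5 should stretch ahead of C2-C8. The forecaster expected one transition state and no intermediate. The forecaster pictured that transition state roughly midway, since both bonds would have to be well stretched and the products should lie far below.

For the numbers, what follows is electronic energy at B3LYP-D3(BJ)/def2-SVP in the gas phase wherever nothing else is named, with each barrier counted from the minimum at the reactant end of the path. Bond orders are Wiberg bond orders in the IAO basis. Follow the atoms C2, C8, C7 and O5 along the path, where at 5% of the stretch of the path in which the bonds change the electronic energy at B3LYP-D3(BJ)/def2-SVP in the gas phase is 4.7 kcal/mol above the minimum at the reactant end of the path, with C2-C8 at 1.61 Å (bond order 0.83), C7-O5 at 1.59 Å (0.80).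

Where does the transition state lie? The transition state comes at 36% of the stretch of the path in which the bonds change. The blind forecast that the transition state would be central holds: judged by how far the bond changes have come at the transition state, 41% on average (under 40% early, over 60% late), the transition state is central; the per cent of the stretch says where it lies on the way, which is another measure.

How high is the pass? The calculation gives a 20.5 kcal/mol barrier in electronic energy above the minimum at the reactant end of the path at ωB97M-V/def2-TZVP//B3LYP-D3(BJ)/def2-SVP in the gas phase. Beside it stands a 15.3 kcal/mol barrier in electronic energy above the minimum at the reactant end of the path at B3LYP-D3(BJ)/def2-SVP in the gas phase. The blind forecast of 27.0 kcal/mol for the barrier in electronic energy above the minimum at the reactant end of the path at B3LYP-D3(BJ)/def2-SVP in the gas phase came out 11.7 kcal/mol too high.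

As for the shape of the path, the blind forecast that the path would run in one stage holds: the path runs in one stage.

Do C7-O5 and C2-C8 change together or one after the other? The forecast that C7-O5 would change before C2-C8 along the path has the numbers leaning in its favour: they put C7-O5 ahead, though not by enough on every measure for a firm call. Bond by bond, C7-O5 reaches half of its change at 37% of the stretch of the path in which the bonds change, and C2-C8 reaches half of its change at 48% of that stretch.

Then come C2-C8 and C7-O5 again: at 74% of the stretch of the path in which the bonds change the electronic energy at B3LYP-D3(BJ)/def2-SVP in the gas phase is 4.9 kcal/mol below the minimum at the reactant end of the path, with C2-C8 at 2.19 Å (bond order 0.18), C7-O5 at 2.16 Å (0.09). At 74% of that stretch the path is not yet at its end: the energy there lies 48.4 kcal/mol above the minimum at the product end of the path. The step shows a reaction energy of -53.3 kcal/mol in electronic energy between the minima at the two ends of the path at B3LYP-D3(BJ)/def2-SVP in the gas phase.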